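The reaction as drawn is `CC(OC([C@H]1c2c(c(O)cc(c2)/[CH:7]=[CH:1]/C(OC(C)(C)C)=O)O[C@@H]1c1ccc(c(c1)O)O)=O)(C)C.[CH:3]1=[CH:2][CH:5]=[CH:8]C1>>[C@@H:3]12[C@H:1]([C@H:7](c3cc(O)c4O[C@H](c5cc(O)c(cc5)O)[C@H](c4c3)C(=O)OC(C)(C)C)[C@H:8](C2)[CH:5]=[CH:2]1)C(OC(C)(C)C)=O`. In the substrate, the alkene C1-C7 carries a tert-butyl ester on C1 and an aromatic ring on C7, and that ring also bears a hydroxyl group and a ring oxygen. In the cyclopentadiene, the double bonds C8-C5 and C2-C3 lie on either side of C5-C2, and a methylene carbon joins C3 to C8. In the product, C7-C8 and C1-C3 are new bonds. C1-C7, C8-C5 and C2-C3 drop to single bonds, and C5-C2 becomes double.

This is a Diels-Alder reaction.

The forecaster was shown the structures, the bonds that change, the method and what was asked, and no number. The forecaster reasoned that the ester on C1 should lower the acceptor orbital of the alkene and activate it only moderately. It reasoned that the aryl ring on C7 should lose part of its conjugation with the alkene on pyramidalization. The forecaster thought that the oxygens on that ring should make the alkene less electrophilic. These effects were expected to raise the barrier. The forecaster assumed that contact between the diene and the large substrate should lower the electronic energy somewhat. Its barrier guess rested on that balance.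

For the geometry, the forecaster reasoned that the ester should polarize the alkene and make C7 the electrophilic end. The diene should therefore bond to C7 somewhat ahead of C1. The forecaster argued that the aryl ring should counteract this asynchrony by hindering approach at C7 and by stabilizing developing character there. It concluded that the transition state should be mildly asynchronous, with C7-C8 the shorter forming bond and C1-C3 the longer.

Both energies and geometries were produced by OrbMol v2 (a neural network potential). The potential mimics ωB97M-V/def2-TZVPD. Geometries and energies both carry a correction from a small network taught on similar steps at the potential's target DFT level. Counting starts at the separated molecules, with gas-phase electronic energy.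

For the height of the step, the calculation finds a 13.9 kcal/mol barrier. The blind forecast of 17.0 kcal/mol for the barrier proved 3.1 kcal/mol too high. The two sides of the step differ by an energy of reaction of -25.3 kcal/mol, between the separate, relaxed molecules of the two sides. The path began from one initial conformer.

The geometry comes next. Bond orders (Wiberg) and charges are those of GFN2-xTB. The saddle point shows a C7-C8 bond order of 0.36 at the transition state and a C1-C3 bond order of 0.31. The alkene bond of the substrate has a C1-C7 bond order of 1.41. Within the diene unit there are a C8-C5 bond order of 1.44, a C5-C2 bond order of 1.41 and a C2-C3 bond order of 1.46.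

As a reference for the new bonds, the optimised product has C7-C8 measuring 1.57 Å at the product end of the path and a C1-C3 distance of 1.57 Å in the path's last minimum. The bond at C7 shows C7-C8 measuring 2.14 Å in the transition state. The forecast of 2.17 Å for C7-C8 proved 0.03 Å too long. The bond at C1 shows a C1-C3 separation of 2.23 Å at the saddle. The guess of 2.30 Å for C1-C3 lay 0.07 Å too long. The carbonyl group on the alkene lies under the diene (endo), and the other approach is not told here.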